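A: Start with the bonds, in `CC(C)[C:2]#[N+:6][C-:9](C)[C:4](C)=[O:1]>>CC(C)[c:2]1[o:1][c:4](C)[c:9](C)[n:6]1`. C2-O1 is the one bond that forms, and no bond breaks. C9-C4 rises to a double bond, and C4-O1 drops to a single bond.

B: And C2-N6?

A: It is drawn triple on the left and stands in the ring on the right. As drawn, from left to right, this step is a ring closure of a C-acyl nitrile ylide to an oxazole.

B: How high is the saddle point, then, and does its height depend on the kind of energy we quote?

A: The level is ωB97M-V/def2-TZVP//B3LYP-D3(BJ)/def2-SVP in the gas phase, the energies are given in electronic energy and a barrier is counted from the reactant at its lowest located minimum, unless something else is named. Our starting number is a barrier of 0.8 kcal/mol in electronic energy above the reactant at its lowest located minimum at ωB97M-V/def2-TZVP//B3LYP-D3(BJ)/def2-SVP in the gas phase.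

B: What happens once zero-point energy enters?

A: That count gives a barrier of 0.4 kcal/mol in electronic energy with zero-point energy above the reactant at its lowest located minimum at ωB97M-V/def2-TZVP//B3LYP-D3(BJ)/def2-SVP in the gas phase.

B: And enthalpy?

A: Here the step shows a barrier of -0.1 kcal/mol in enthalpy above the reactant at its lowest located minimum at ωB97M-V/def2-TZVP//B3LYP-D3(BJ)/def2-SVP in the gas phase.

B: Free energy next?

A: The harmonic treatment gives a barrier of 1.2 kcal/mol in free energy (harmonic, 1 atm) above the reactant at its lowest located minimum at ωB97M-V/def2-TZVP//B3LYP-D3(BJ)/def2-SVP in the gas phase. The other standard state gives a barrier of 1.2 kcal/mol in free energy (harmonic, 1 M) above the reactant at its lowest located minimum at ωB97M-V/def2-TZVP//B3LYP-D3(BJ)/def2-SVP in the gas phase.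

B: What changes when the low modes are treated after Grimme?

A: Each vibration's entropy is placed between that of a harmonic oscillator and that of a free rotor, the softer the vibration the closer to the rotor, while zero-point energy and enthalpy stay harmonic. With that treatment the calculation has a barrier of 0.9 kcal/mol in free energy (low modes after Grimme, 1 atm) above the reactant at its lowest located minimum at ωB97M-V/def2-TZVP//B3LYP-D3(BJ)/def2-SVP in the gas phase. Its other standard state has a barrier of 0.9 kcal/mol in free energy (low modes after Grimme, 1 M) above the reactant at its lowest located minimum at ωB97M-V/def2-TZVP//B3LYP-D3(BJ)/def2-SVP in the gas phase.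

B: Now keep the geometries and change the level. What comes out?

A: One set of structures, the saddle point and the minima on both sides as optimised at B3LYP-D3(BJ)/def2-SVP, gives a barrier in electronic energy above the reactant at its lowest located minimum in the gas phase of 1.6 kcal/mol at B3LYP-D3(BJ)/def2-SVP, 1.8 kcal/mol at B3LYP/6-31G(d), 1.3 kcal/mol at B3LYP-D3(BJ)/6-31G(d) and 0.8 kcal/mol at ωB97M-V/def2-TZVP.

B: And taken against the level of the geometry itself?

A: For the plain functional, going from B3LYP-D3(BJ)/def2-SVP to B3LYP/6-31G(d)//B3LYP-D3(BJ)/def2-SVP, in electronic energy in the gas phase, moves the barrier, counted from the reactant at its lowest located minimum, by 0.2 kcal/mol: the two values count as about the same. Likewise, going from B3LYP-D3(BJ)/def2-SVP to B3LYP-D3(BJ)/6-31G(d)//B3LYP-D3(BJ)/def2-SVP, in electronic energy in the gas phase, moves the barrier, counted from the reactant at its lowest located minimum, by 0.3 kcal/mol: the two values count as about the same.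

B: Where does the step lead?

A: The closure has a -51.2 kcal/mol reaction energy in electronic energy between the minima at the two ends of the path at ωB97M-V/def2-TZVP//B3LYP-D3(BJ)/def2-SVP in the gas phase. The same path shows a -42.5 kcal/mol reaction energy in electronic energy between the minima at the two ends of the path at B3LYP-D3(BJ)/def2-SVP in the gas phase.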